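Which bonds have to be made and broken in `CCO[C@@H](C)[CH:7]=[O+:2][BH-:1](C)C>>CCO[C@@H](C)[CH2:7][O:2][B:1](C)C`, and what is each molecule on the two sides of the arrow? H1-C7 has to be made, and B1-H1 has to be broken. As drawn, from left to right, this step is a hydride shift from boron to carbon in the Lewis adduct of a borane and a carbonyl compound. On the left stands one molecule with two formal charges, plus on O2 and minus on B1. B1 has four bonds: to O2, to H1 and to two methyl groups. O2 is doubly bonded to C7, and C7 carries one hydrogen of its own and a stereogenic carbon that bears a methyl group and an ethoxy group. On the right stands one neutral molecule with no formal charges. H1 passes from B1 to C7, where H1-C7 is the new bond. C7-O2 drops to a single bond. C7 now carries two hydrogens, the former H1 among them. O2 has two single bonds, one to C7 and one to B1, and B1 has three bonds: to O2 and to two methyl groups. The energies are electronic, in the gas phase; only the level of the energy changes: the geometries are those of B3LYP-D3(BJ)/def2-SVP; reaction energies are differences between the reactant and the product, each at its lowest located minimum. The reaction energy of this step is -50.0 kcal/mol at M06-2X/def2-TZVP, -47.9 kcal/mol at ωB97M-V/def2-TZVP; that is a shift of +2.1 kcal/mol. In this class, with 253 steps counted, the median shift is +2.2 kcal/mol and eight of ten fall between +1.8 kcal/mol and +2.6 kcal/mol; this step is among those counted and lies inside that span. Given a further step of the class, its reaction energy at M06-2X/def2-TZVP plus 2.2 kcal/mol stands for the one at ωB97M-V/def2-TZVP, give or take 0.4 kcal/mol, that span's farthest reach from its median; the margin tells how well the one level can stand in for the other in this class, not how accurate either is. Worked on this step, -50.0 kcal/mol plus 2.2 kcal/mol makes -47.8 kcal/mol; the calculation at ωB97M-V/def2-TZVP has -47.9 kcal/mol, 0.1 kcal/mol away, inside the margin.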